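What is the barrier of the step `c1cc([C:6]([C:3]2=[C:1]([CH3:8])CCCC2)=[O:5])co1>>c1cc(/[C:6](=[C:3]2\CCCC[C:1]2=[CH2:8])[OH:5])co1`, and how does its value depend on the kind of energy and the level of theory?

The reactant `[CH3:8][C:1]1=[C:3]([C:6](=[O:5])c2ccoc2)CCCC1` holds a six-membered carbocycle and a furan ring. The carbonyl carbon C6 bears the furan ring and O5, and it is bonded to C3. C3 is doubly bonded to C1 in the carbocycle, and C1 carries the methyl carbon C8 with H8. Comparing the two sides of the drawing, the C8-H8 bond breaks and the H8-O5 bond forms. C8-C1 rises to a double bond, C3-C6 rises to a double bond, C1-C3 drops to a single bond and C6-O5 drops to a single bond.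

The step drawn here, read from left to right, is a [1,5] sigmatropic shift of hydrogen from a methyl group, cis to the carbonyl group, to the oxygen of an enone or enal, giving a dienol.

The forecaster reasoned that the hydrogen had to bridge two atoms that began well separated. It mistakenly thought the methyl carbon-hydrogen bond strong and not acidic, though this bond is allylic and at the γ position of the enone, and so is weakened and mildly acidic. Oxygen should tighten the cyclic arrangement somewhat as the acceptor of the hydrogen. The furan ring should slightly stabilise the developing enol. The carbocycle should hold C1 and C3 in the needed relationship at no conformational cost. The forecaster expected the dienol to lie above the enone, and it reasoned that the extended conjugation would only partly pay for the lost carbon-oxygen double bond.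

Unless something else is named, an energy here is an electronic energy at ωB97M-V/def2-TZVP on geometries from B3LYP-D3(BJ)/def2-SVP in the gas phase and a barrier is counted from the reactant at its lowest located minimum. The calculation gives a 33.9 kcal/mol barrier in electronic energy above the reactant at its lowest located minimum at ωB97M-V/def2-TZVP//B3LYP-D3(BJ)/def2-SVP in the gas phase. The blind forecast of 40.0 kcal/mol for the barrier in electronic energy above the reactant at its lowest located minimum at ωB97M-V/def2-TZVP//B3LYP-D3(BJ)/def2-SVP in the gas phase turned out 6.1 kcal/mol too high.

Zero-point energy comes next, with a 31.3 kcal/mol barrier in electronic energy with zero-point energy above the reactant at its lowest located minimum at ωB97M-V/def2-TZVP//B3LYP-D3(BJ)/def2-SVP in the gas phase. Enthalpy brings a 30.5 kcal/mol barrier in enthalpy above the reactant at its lowest located minimum at ωB97M-V/def2-TZVP//B3LYP-D3(BJ)/def2-SVP in the gas phase. The harmonic treatment of free energy brings a 32.2 kcal/mol barrier in free energy (harmonic, 1 atm) above the reactant at its lowest located minimum at ωB97M-V/def2-TZVP//B3LYP-D3(BJ)/def2-SVP in the gas phase. The treatment of the low modes brings a 32.0 kcal/mol barrier in free energy (low modes after Grimme, 1 atm) above the reactant at its lowest located minimum at ωB97M-V/def2-TZVP//B3LYP-D3(BJ)/def2-SVP in the gas phase. The standard state of a free energy for dissolved species is the reference concentration at which each species is counted. The harmonic treatment at the other standard state has a 32.2 kcal/mol barrier in free energy (harmonic, 1 M) above the reactant at its lowest located minimum at ωB97M-V/def2-TZVP//B3LYP-D3(BJ)/def2-SVP in the gas phase. The low-mode treatment there has a 32.0 kcal/mol barrier in free energy (low modes after Grimme, 1 M) above the reactant at its lowest located minimum at ωB97M-V/def2-TZVP//B3LYP-D3(BJ)/def2-SVP in the gas phase.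

Turning to the level of theory, the barrier in electronic energy above the reactant at its lowest located minimum in the gas phase, always with the saddle point and the minima on both sides as optimised at B3LYP-D3(BJ)/def2-SVP, comes to 29.3 kcal/mol at B3LYP-D3(BJ)/def2-SVP, 33.4 kcal/mol at B3LYP-D3(BJ)/6-31G(d), 27.7 kcal/mol at PBE0-D3(BJ)/def2-SVP, 34.5 kcal/mol at ωB97X-D/6-311+G(d,p) and 33.9 kcal/mol at ωB97M-V/def2-TZVP. Each entry can also be read as a shift from the level of the geometries. In the first comparison, in electronic energy in the gas phase, the change from B3LYP-D3(BJ)/def2-SVP to B3LYP-D3(BJ)/6-31G(d)//B3LYP-D3(BJ)/def2-SVP raises the barrier, counted from the reactant at its lowest located minimum, by 4.1 kcal/mol. In the second, in electronic energy in the gas phase, the change from B3LYP-D3(BJ)/def2-SVP to PBE0-D3(BJ)/def2-SVP//B3LYP-D3(BJ)/def2-SVP lowers the barrier, counted from the reactant at its lowest located minimum, by 1.6 kcal/mol. In the third, in electronic energy in the gas phase, the change from B3LYP-D3(BJ)/def2-SVP to ωB97X-D/6-311+G(d,p)//B3LYP-D3(BJ)/def2-SVP raises the barrier, counted from the reactant at its lowest located minimum, by 5.2 kcal/mol.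

The step leads to the dienol `C=C1CCCC/C1=C(/O)c1ccoc1`. The step shows a reaction energy that comes to 13.7 kcal/mol in electronic energy between the minima at the two ends of the path at B3LYP-D3(BJ)/def2-SVP in the gas phase. The path has a reaction energy that comes to 14.3 kcal/mol in electronic energy between the minima at the two ends of the path at ωB97M-V/def2-TZVP//B3LYP-D3(BJ)/def2-SVP in the gas phase. The pair has a reaction energy that comes to 16.2 kcal/mol in electronic energy between the reactant and the product, each at its lowest located minimum at ωB97M-V/def2-TZVP//B3LYP-D3(BJ)/def2-SVP in the gas phase. On the energy of the product, the blind forecast of 11.0 kcal/mol for the reaction energy in electronic energy between the reactant and the product, each at its lowest located minimum at ωB97M-V/def2-TZVP//B3LYP-D3(BJ)/def2-SVP in the gas phase turned out 5.2 kcal/mol too low.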